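`Cl[C:8]#[N+:9][O-:3].CC[C:1](C)=[CH2:7]`

What does the group on C8 do to the barrier when `[O-:3][N+:9]#[C:8]Cl` and `C#[N+][O-]` each add to `[CH2:7]=[C:1](C)CC`?

Begin with the structures as drawn. C8 carries the group that varies: chlorine in the chloro member, hydrogen in the hydrogen member. C8 is bonded to N9, and N9 is bonded to O3. On the alkene, C7 is a terminal methylene with no group on it, and C1 bears a methyl and an ethyl group. C8-C7 and O3-C1 both form, and the change therefore sits directly on an atom that gains a bond. C7-C1 drops to a single bond, and C8-N9 is drawn as a double bond in the ring of five atoms, C1, C7, C8, N9 and O3.

The forecaster reasoned that chlorine should lower the frontier orbitals of the dipole and help the bonding to the alkene. It argued that lone-pair donation from chlorine should steady the linear dipole and that part of this gain would be lost as C8 bends. Chlorine should also resist that bending and get in the way at the bonding carbon. The forecaster concluded that the orbital help would fall short of these penalties and that the hydrogen member should have the lower barrier. It expected the orbital help to narrow the gap between the members.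

What follows is electronic energy at ωB97M-V/def2-TZVP on geometries from B3LYP-D3(BJ)/def2-SVP in the gas phase wherever nothing else is named, with each barrier counted from the separated molecules. The blind forecast that the hydrogen member would have the lower barrier does not hold: the barrier in electronic energy above the separated molecules at ωB97M-V/def2-TZVP//B3LYP-D3(BJ)/def2-SVP in the gas phase for the chloro member, 8.6 kcal/mol, is lower than that for the hydrogen member, 14.3 kcal/mol. On the size of the gap, the blind forecast of 2.0 kcal/mol for the gap by which the hydrogen member would lie below the other, both barriers taken in electronic energy above the separated molecules at ωB97M-V/def2-TZVP//B3LYP-D3(BJ)/def2-SVP in the gas phase, came out 7.7 kcal/mol too large. With chlorine in place of hydrogen on C8, the barrier in electronic energy above the separated molecules at ωB97M-V/def2-TZVP//B3LYP-D3(BJ)/def2-SVP in the gas phase of the chloro member lies 5.7 kcal/mol below that of the hydrogen member.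

Now the two transition states. The group stands on C8. The bond to ask about next is C8-C7. C8-C7 at the transition state of the chloro member, 2.30 Å, is longer than that bond at the transition state of the hydrogen member, 2.22 Å. The bond orders are of Wiberg's kind, in the IAO basis, at B3LYP-D3(BJ)/def2-SVP. For this same bond, the share of its change in bond order that C8-C7 has made at the transition state of the chloro member, 23%, is smaller than that at the transition state of the hydrogen member, 29%. The other new bond is O3-C1. O3-C1 at the transition state of the hydrogen member, 2.47 Å, is shorter than that bond at the transition state of the chloro member, 2.55 Å. Its bond order gives the second comparison: the share of its change in bond order that O3-C1 has made at the transition state of the hydrogen member, 19%, and that at the transition state of the chloro member, 16%, are about the same. For the two structures as a whole, the transition state is early in both members.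

The step ends at `CC[C@@]1(C)CC(Cl)=NO1` for the chloro member and at `CC[C@]1(C)CC=NO1` for the hydrogen member. For the whole step, the reaction energy in electronic energy between the separate, relaxed molecules of the two sides at ωB97M-V/def2-TZVP//B3LYP-D3(BJ)/def2-SVP in the gas phase for the chloro member, -64.4 kcal/mol, is lower than that for the hydrogen member, -51.9 kcal/mol. For the method that made the geometries, the barrier in electronic energy above the separated molecules at B3LYP-D3(BJ)/def2-SVP in the gas phase for the hydrogen member, 9.5 kcal/mol, is higher than that for the chloro member, 3.5 kcal/mol.

Does the C8-C7 distance at the transition state go along with the barrier here?

In this pair the lower barrier in electronic energy above the separated molecules at ωB97M-V/def2-TZVP//B3LYP-D3(BJ)/def2-SVP in the gas phase goes with the longer C8-C7 distance at the transition state.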